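A: In `C[N+:5](C)([O-:9])[CH2:1][C:7]#[C:6]c1ccc(F)cc1>>C[N:5](C)[O:9][C:6](c1ccc(F)cc1)=[C:7]=[CH2:1]` the bond C6-O9 has to be made and C1-N5 has to be broken.

B: What else changes in the drawing?

A: On the left, N5 carries the plus charge, O9 carries the minus charge, and C1 is the methylene group between N5 and C7. On the right, O9 stands on C6, beside the ring with the fluorine, and N5 keeps O9 and both methyl groups. C7-C1 rises to a double bond and C6-C7 drops to a double bond, which leaves C7 with a double bond on each side.

A: As drawn, from left to right, this step is a [2,3] shift of propargylamine N-oxides to O-allenyl hydroxylamines.

B: Where was the geometry found?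

A: The saddle point and the minima on both sides were optimised at B3LYP-D3(BJ)/def2-SVP, and each other level is a single point on those geometries.

B: How high is the barrier there, and how far does the number differ at the other levels?

A: Unless something else is named, an energy here is an electronic energy at B3LYP-D3(BJ)/def2-SVP in the gas phase and a barrier is counted from the reactant at its lowest located minimum. In the calculation the step has a barrier of 12.7 kcal/mol in electronic energy above the reactant at its lowest located minimum at B3LYP-D3(BJ)/def2-SVP in the gas phase.

B: And the single points, taken name by name and basis set by basis set?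

A: The series opens with a barrier of 21.9 kcal/mol in electronic energy above the reactant at its lowest located minimum at M06-2X/6-31G(d)//B3LYP-D3(BJ)/def2-SVP in the gas phase.

B: The next basis set?

A: Here the step has a barrier of 24.4 kcal/mol in electronic energy above the reactant at its lowest located minimum at M06-2X/6-311+G(d,p)//B3LYP-D3(BJ)/def2-SVP in the gas phase.

B: And the third with that name?

A: That single point gives a barrier of 25.2 kcal/mol in electronic energy above the reactant at its lowest located minimum at M06-2X/def2-TZVP//B3LYP-D3(BJ)/def2-SVP in the gas phase.

B: Two levels remain.

A: The pair opens with a barrier of 15.4 kcal/mol in electronic energy above the reactant at its lowest located minimum at PBE0-D3(BJ)/def2-SVP//B3LYP-D3(BJ)/def2-SVP in the gas phase. It closes with a barrier of 19.2 kcal/mol in electronic energy above the reactant at its lowest located minimum at PBE0-D3(BJ)/def2-TZVP//B3LYP-D3(BJ)/def2-SVP in the gas phase.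

B: Now the reaction energies, in the same order, please.

A: The geometry's own level comes to a -19.2 kcal/mol reaction energy in electronic energy between the reactant and the product, each at its lowest located minimum at B3LYP-D3(BJ)/def2-SVP in the gas phase. The series of three gives a -15.7 kcal/mol reaction energy in electronic energy between the reactant and the product, each at its lowest located minimum at M06-2X/6-31G(d)//B3LYP-D3(BJ)/def2-SVP in the gas phase, then a -10.7 kcal/mol reaction energy in electronic energy between the reactant and the product, each at its lowest located minimum at M06-2X/6-311+G(d,p)//B3LYP-D3(BJ)/def2-SVP in the gas phase. Its third member gives a -10.8 kcal/mol reaction energy in electronic energy between the reactant and the product, each at its lowest located minimum at M06-2X/def2-TZVP//B3LYP-D3(BJ)/def2-SVP in the gas phase. The remaining pair gives a -18.6 kcal/mol reaction energy in electronic energy between the reactant and the product, each at its lowest located minimum at PBE0-D3(BJ)/def2-SVP//B3LYP-D3(BJ)/def2-SVP in the gas phase, then a -12.8 kcal/mol reaction energy in electronic energy between the reactant and the product, each at its lowest located minimum at PBE0-D3(BJ)/def2-TZVP//B3LYP-D3(BJ)/def2-SVP in the gas phase.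

B: Back to the barrier. How large is each shift against the level of the geometry, and in which direction?

A: Take the series of three again. From B3LYP-D3(BJ)/def2-SVP to M06-2X/6-31G(d)//B3LYP-D3(BJ)/def2-SVP the barrier, counted from the reactant at its lowest located minimum, rises by 9.2 kcal/mol; both barriers are in electronic energy in the gas phase. Next, from B3LYP-D3(BJ)/def2-SVP to M06-2X/6-311+G(d,p)//B3LYP-D3(BJ)/def2-SVP the barrier, counted from the reactant at its lowest located minimum, rises by 11.7 kcal/mol; both barriers are in electronic energy in the gas phase. For the third member, from B3LYP-D3(BJ)/def2-SVP to M06-2X/def2-TZVP//B3LYP-D3(BJ)/def2-SVP the barrier, counted from the reactant at its lowest located minimum, rises by 12.5 kcal/mol; both barriers are in electronic energy in the gas phase.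

B: And the pair?

A: For its opening member, from B3LYP-D3(BJ)/def2-SVP to PBE0-D3(BJ)/def2-SVP//B3LYP-D3(BJ)/def2-SVP the barrier, counted from the reactant at its lowest located minimum, rises by 2.7 kcal/mol; both barriers are in electronic energy in the gas phase. For its closing member, from B3LYP-D3(BJ)/def2-SVP to PBE0-D3(BJ)/def2-TZVP//B3LYP-D3(BJ)/def2-SVP the barrier, counted from the reactant at its lowest located minimum, rises by 6.5 kcal/mol; both barriers are in electronic energy in the gas phase.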